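`CC(=O)OC[C:1]#[C:9][C:5]1([O:7][S:4]C)CCC1`

The bond to make is C1-S4 and the bond to break is C5-O7, in the reaction `CC(=O)OC[C:1]#[C:9][C:5]1([O:7][S:4]C)CCC1>>CC(=O)OC[C:1]([S@@:4](C)=[O:7])=[C:9]=[C:5]1CCC1`. As drawn, from left to right, this step is a [2,3]-sigmatropic rearrangement of a propargylic sulfenate to an allenyl sulfoxide.

Read the left side atom by atom. S4 carries a methyl group and is bonded to O7, and O7 sits on C5. C5 also holds C9, and C9 and C1 are the two alkyne carbons. C1 carries a methylene group that leads to an acetate ester. The molecule also holds a four-membered carbon ring. C5 is one of its members.

On the right side, S4 sits on C1 and keeps O7, while C5 has lost its oxygen. S4 still carries its methyl group. The carbons C1, C9 and C5 now make up an allene, with C5 still in the ring. The drawing also shows C1-C9 going from triple to double, C9-C5 from single to double and O7-S4 from single to double. The reacting atoms are C1, C9, C5, O7 and S4, and at the transition state they form a ring of five atoms.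

The drawing leaves open how high the climb is and where its top lies. For those answers I turn to the calculation. Unless something else is named, an energy here is an electronic energy at B3LYP-D3(BJ)/def2-SVP in the gas phase and a barrier is counted from the minimum at the reactant end of the path. The bond orders are of Wiberg's kind, in the IAO basis and the charges are IAO charges.

Where on the path does the transition state lie? The transition state lies at 51% of the stretch of the path in which the bonds change. What do C1-S4 and C5-O7 look like close to that place? Once 50% of the stretch of the path in which the bonds change lies behind, the electronic energy at B3LYP-D3(BJ)/def2-SVP in the gas phase has come to 21.1 kcal/mol above the minimum at the reactant end of the path; C1-S4 measures 2.13 Å (bond order 0.52), C5-O7 measures 1.83 Å (0.49).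

How high is the climb? The computed profile shows a barrier of 21.1 kcal/mol above the minimum at the reactant end of the path, in electronic energy at B3LYP-D3(BJ)/def2-SVP in the gas phase. Beside it stands a barrier of 20.6 kcal/mol above the minimum at the reactant end of the path, in electronic energy at ωB97M-V/def2-TZVP//B3LYP-D3(BJ)/def2-SVP in the gas phase.

Is this transition state early or late? Early or late is judged here by the bond orders: on average the two forming and breaking bonds have come 60% of their way at the transition state (early under 40%, late over 60%), which makes it central; the place on the way, in per cent of the stretch, is a second measure. Along the path the bonds change in one stage.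

Next on the path, C1-S4 and C5-O7 are again the bonds to look at. Once 98% of the stretch of the path in which the bonds change lies behind, the electronic energy at B3LYP-D3(BJ)/def2-SVP in the gas phase has come to 13.8 kcal/mol above the minimum at the reactant end of the path; C1-S4 measures 1.93 Å (bond order 0.73), C5-O7 measures 2.58 Å (0.06).

The point at 98% of that stretch is not the path's end: its energy stands 3.9 kcal/mol above the minimum at the product end of the path. The calculation gives a reaction energy that comes to 9.9 kcal/mol between the minima at the two ends of the path, in electronic energy at B3LYP-D3(BJ)/def2-SVP in the gas phase. A basis as small as def2-SVP describes oxidised sulfur poorly. With the geometries unchanged, a better level, ωB97M-V/def2-TZVP, gives this step a reaction energy of +2.6 kcal/mol. By experiment this kind of rearrangement runs downhill, even where a calculation makes it uphill: in solution, propargylic sulfenates as a rule turn wholly into the allenyl sulfoxides.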